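`CC(C)/[CH:5]=[S+:6]/[O-:8].Clc1cccc([CH:7]=[CH2:9])c1>>CC(C)[C@H:5]1[S:6][O:8][C@H:7](c2cccc(Cl)c2)[CH2:9]1`

`CC(C)/[CH:5]=[S+:6]/[O-:8].C1CC([CH:7]=[CH2:9])C1>>CC(C)[C@@H:5]1[S:6][O:8][C@@H:7](C2CCC2)[CH2:9]1`

One class holds both reactions shown: taken from left to right as drawn, either one is a 1,3-dipolar cycloaddition of a sulfine (a thiocarbonyl oxide) to an alkene.

Both the 3-chlorophenyl member and the cyclobutyl member have the same sulfine on the left-hand side: C5 carries an isopropyl group and one hydrogen and is double-bonded to S6, which carries a formal positive charge and is joined to O8, which carries a formal negative charge. Beside it stands a monosubstituted alkene, with a double bond between C7, which bears the varied group and one hydrogen, and the methylene end C9. On the right-hand side of each reaction stands one molecule, containing a ring of five atoms that runs C5, S6, O8, C7, C9. Two new bonds appear there: C5-C9 forms, joining the sulfine carbon to the methylene end, and O8-C7 forms, joining the oxygen to the substituted alkene carbon. C5-S6 drops to a single bond, and C9-C7 drops to a single bond. The formal charges on S6 and O8 are gone. The one group changed is the substituent on C7: a 3-chlorophenyl group in the 3-chlorophenyl member, a cyclobutyl group in the cyclobutyl member. On both sides of each reaction it is attached directly to C7, an atom whose bonds change, through a carbon of its benzene or cyclobutane ring. The chlorine of the 3-chlorophenyl group stands further off, on the benzene ring, meta to the carbon attached to C7.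

A reaction energy is, for both members, the difference between the separate, relaxed molecules of the two sides, left-hand side subtracted from right-hand side; a difference of 1.0 kcal/mol or less is too close to call; above that, the lower reaction energy is the more negative or less positive one; the same structures, those optimised at B3LYP-D3(BJ)/def2-SVP, are used at both levels; gas phase and electronic energy are common to the four reaction energies.

Taken at M06-2X/def2-TZVP, the reaction energy is -36.0 kcal/mol in the 3-chlorophenyl member's case and -38.6 kcal/mol in the cyclobutyl member's; the cyclobutyl member's reaction energy is the lower of the two, by 2.6 kcal/mol.

The 3-chlorophenyl member has a reaction energy of -35.6 kcal/mol at ωB97M-V/def2-TZVP, the cyclobutyl member one of -37.9 kcal/mol: the cyclobutyl member is lower in reaction energy by 2.3 kcal/mol.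

On paper, the cyclobutyl member's reaction forwards and the 3-chlorophenyl member's backwards add up to an exchange, whose energy is the cyclobutyl member's reaction energy less the 3-chlorophenyl member's.

The 3-chlorophenyl member's reaction energy shifts by +0.4 kcal/mol between M06-2X/def2-TZVP and ωB97M-V/def2-TZVP; the cyclobutyl member's shifts by +0.7 kcal/mol: the difference goes from -2.6 kcal/mol to -2.3 kcal/mol, a change of 0.3 kcal/mol.

Within the class (480 counted pairs from 376 reactions), this change of level shifts a reaction energy by 0.6 kcal/mol and the difference within a pair by 0.3 kcal/mol, median sizes; in eight pairs out of ten the difference changes by at most 0.7 kcal/mol; of 354 pairs with a lower member at M06-2X/def2-TZVP, that member is still the lower at ωB97M-V/def2-TZVP in 334, the other one in none, and the call is too close in 20; that count includes this pair.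

For a pair of the class that was not counted, estimate the difference at ωB97M-V/def2-TZVP by the one at M06-2X/def2-TZVP; eight times out of ten the two lie within 0.7 kcal/mol; of the 354 ranked pairs the ranking survives in 334; one reaction energy alone shifts by 0.6 kcal/mol in the median, at least double the 0.3 kcal/mol of a difference; the accuracy of either level is not what these counts test.

In this pair the difference changes by 0.3 kcal/mol, within the rule's 0.7 kcal/mol; at M06-2X/def2-TZVP as at ωB97M-V/def2-TZVP, the lower reaction energy belongs to the cyclobutyl member.

How often such an estimate holds was counted on some computed cases of the class; for further cases it may hold less often.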